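`O[C:8](O)=[O:7].C=CC(O)[CH3:3]`

Two hydroxyl groups and a doubly bonded oxygen, O7, sit on the carbon C8 of carbonic acid, and the methyl carbon C3 of the alcohol partner stands next to a carbon bearing a hydroxyl group and a vinyl group: `O[C:8](O)=[O:7].C=CC(O)[CH3:3]>>C=CC(O)[CH2:3][C:8](O)(O)[OH:7]`. This step is classed by the bonds that change in it: a carbon-carbon bond forms, a hydrogen-oxygen bond forms, a carbon-hydrogen bond breaks and a carbon-oxygen double bond becomes a single bond; the other members are steps that start from two molecules, taken from a public data set and computed anew, that share this pattern. Membership goes by the changing bonds and by which of them share an atom, not by what else the molecules bear; the largest member has 10 non-hydrogen atoms. All three species are neutral as drawn, and the two reactants give one product. The three neighbours of C8 in the acid are all oxygens, and it carries no hydrogen. C3 bears three hydrogens, H3 among them, and one carbon neighbour. The C3-H3 bond adds across the C8-O7 double bond, with C3 ending on C8 and the former H3 on O7. Two bonds form, C8-C3 and O7-H3; one breaks, C3-H3; and C8-O7 drops to a single bond. At the saddle point the reacting atoms C8, C3, H3 and O7 form a ring of four atoms. In the product C8 bears three hydroxyl groups and the new bond to C3, and C3, now a methylene group, bears two hydrogens and two carbons. The two barriers are taken from the separated molecules; one level serves throughout, B3LYP-D3(BJ)/def2-SVP, for geometries and harmonic frequencies too; free energies are for ideal gases at 1 atm each, 298.15 K; in this class two molecules meet at the saddle point. A Gibbs free energy of activation adds to the electronic barrier the changes in zero-point energy, thermal enthalpy and, times minus the temperature, entropy. In free energy the barrier of this step reads 84.7 kcal/mol, in electronic energy 75.4 kcal/mol: they differ by the correction, +9.3 kcal/mol. By itself the entropy term is +12.8 kcal/mol: two molecules that moved freely are one unit at the saddle point, and that motion is now vibration. Among 86 steps of this class the correction runs from +7.4 kcal/mol to +10.7 kcal/mol in four cases of five, with +9.3 kcal/mol as its median; the step told here lies inside that range. A margin of 1.9 kcal/mol around the electronic barrier plus 9.3 kcal/mol took in at least four in five of these steps: keep it for a further step. Here: 84.7 kcal/mol by the sum, 84.7 kcal/mol by the calculation: 0.0 kcal/mol apart, inside the margin.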